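Notes to self, one step. The forecaster saw the structures, the bonds that change, the level and the medium, and it saw no number from the calculation. Here is the step as drawn: `COC[NH2+:9][BH3-:1].Brc1ccc([N:4]=[CH2:8])cc1>>COC[NH:9][BH2:1].Brc1ccc([NH:4][CH3:8])cc1`. As drawn, from left to right, this step is a transfer of two hydrogens from an amine borane to an imine. Partner A is `[BH3-:1][NH2+:9]COC`, which bears B1, N9, H1 and H9, and partner B is `[CH2:8]=[N:4]c1ccc(Br)cc1`, which bears N4 and C8.

Reading the drawing first. In partner A, B1 is bonded to N9, with a formal minus on B1 and a formal plus on N9. H1 sits on B1 and H9 sits on N9, and N9 also bears the methoxymethyl group. In partner B, N4 bears the para-bromophenyl group and is double-bonded to C8, a methylene end. H1 must end up on C8 and H9 on N4. So H1-C8 and H9-N4 form, B1-H1 and H9-N9 break, and C8-N4 drops to a single bond.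

The forecaster reasoned that B1-H1 would be weak and polar and expected it to be noticeably stretched. The forecaster expected H1-C8 to be still long at the transition state. The forecaster reasoned that the methoxymethyl group would pull electron density from N9 and make H9 more acidic. It thought the hydrogen on boron would stay reasonably hydridic. The forecaster argued that the para-bromophenyl group should make C8 more electrophilic. The forecaster concluded that the barrier above the complex would be lower than that of a typical unactivated hydride transfer. The forecaster judged the step exothermic and expected a central transition state.

Energies now. Unless something else is named, barriers are counted from the complex of the two partners and given in electronic energy, in the gas phase, at ωB97M-V/def2-TZVP//B3LYP-D3(BJ)/def2-SVP. How high does the step climb? Level after level on the same structures (the saddle point and the minima on both sides, from B3LYP-D3(BJ)/def2-SVP), the barrier in electronic energy above the complex of the two partners in the gas phase reads 13.5 kcal/mol at B3LYP-D3(BJ)/def2-SVP, 15.9 kcal/mol at B3LYP-D3(BJ)/6-31G(d), 16.0 kcal/mol at B3LYP-D3(BJ)/def2-TZVP, 17.6 kcal/mol at ωB97X-D/def2-TZVP and 19.0 kcal/mol at ωB97M-V/def2-TZVP. The blind forecast of 14.0 kcal/mol for the barrier in electronic energy above the complex of the two partners at ωB97M-V/def2-TZVP//B3LYP-D3(BJ)/def2-SVP in the gas phase proved 5.0 kcal/mol too low.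

On to the structure at the top of that climb. The bond orders are of Wiberg's kind, in the IAO basis and the charges are IAO charges, at B3LYP-D3(BJ)/def2-SVP. Start with the bond that the hydrogen on boron has to leave. On the boron side the path opens with B1-H1 measuring 1.23 Å at the reactant end of the path, and next comes B1-H1 measuring 1.42 Å at the transition state. The forecast of 1.38 Å for B1-H1 proved 0.04 Å too short, which counts as a hit. On the carbon side the same hydrogen shows H1-C8 measuring 1.32 Å. The forecast of 1.50 Å for H1-C8 proved 0.18 Å too long. The path closes on that side with H1-C8 measuring 1.10 Å at the product end of the path.

Now the other hydrogen. Partner A starts out with H9-N9 measuring 1.03 Å at the reactant end of the path, and next comes H9-N9 measuring 1.18 Å at the transition state. Partner B takes it up with H9-N4 measuring 1.45 Å, and the path closes with H9-N4 measuring 1.01 Å at the product end of the path.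

What happens to the electrons between the partners? Partner A has given up 0.29 e of charge at the transition state, and partner B has taken up 0.29 e of charge at the transition state. Of the two frontier pairings, the gap from the HOMO of partner B to the LUMO of partner A at B3LYP-D3(BJ)/def2-SVP, 6.8 eV, is larger than the gap from the HOMO of partner A to the LUMO of partner B at B3LYP-D3(BJ)/def2-SVP, 5.9 eV. Atom by atom, partner A starts with B1 with a charge of -0.36 e at the reactant end of the path, and next comes B1 with a charge of -0.16 e at the transition state. Over on partner B the path opens with N4 with a charge of -0.25 e at the reactant end of the path, followed by N4 with a charge of -0.41 e at the transition state.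

Bond orders next, pair by pair. The bond order of H9-N4 at the transition state, 0.31, is smaller than that of H1-C8, 0.50. The bond order of B1-H1 at the transition state, 0.44, is smaller than that of H9-N9, 0.57. The heavy-atom framework has C8-N4 with a bond order of 1.32 at the transition state and B1-N9 with a bond order of 0.92.

How far has each bond come? B1-H1 stands at 55% of its change in bond order, and H1-C8 stands at 53% of its change in bond order. H9-N9 stands at 31% of its change in bond order, and H9-N4 stands at 30% of its change in bond order. On average the four forming and breaking bonds stand at 42% of their change in bond order, and the calculation has a synchronicity of 0.81 at the transition state. The path has a single stage. As for the position along that path, the blind forecast that the transition state would be central holds: this is a central transition state.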